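The step, with its reacting atoms labelled, is `C[Si](C)(C)C[C:3]1=[C:8](C#N)[C@@H:7]2O[C@H:1]1[CH:9]=[CH:5]2>>C[Si](C)(C)C[C:3]#[C:8]C#N.o1[cH:7][cH:5][cH:9][cH:1]1`. The step drawn here, read from left to right, is a retro-Diels-Alder loss of an alkyne from a 7-oxanorbornadiene to a furan.

The two alkene carbons of the reactant each carry a substituent. C3 bears a trimethylsilylmethyl group, a methylene joined to a silicon atom with three methyl groups, and C8 bears a cyano group. C3 and C8 are joined by a double bond and neither carries a hydrogen. Next to them stand the two bridgehead carbons: C3 is bonded to C1, and C8 is bonded to C7. C1 and C7 each carry one hydrogen, and the oxygen atom links the two of them. The other double bond of the reactant lies between C9 and C5, which carry one hydrogen each; C9 is bonded to C1, and C5 to C7. Read as a carbon skeleton, C1, C3, C8, C7, C5 and C9 make a six-membered ring, and the oxygen spans it, which gives two five-membered rings sharing that oxygen, one running through C3 and C8, the other through C9 and C5.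

Two bonds break in this step, C7-C8 and C1-C3, and nothing new forms between separate atoms. The piece that leaves is the two-carbon unit C3 and C8 with its substituents. In that fragment C3-C8 rises to a triple bond, with the trimethylsilylmethyl group still on C3 and the cyano group still on C8. The rest becomes a furan, a five-membered ring of the oxygen, C1, C9, C5 and C7: C7-C5 and C9-C1 each rise to a double bond, C5-C9 drops to a single bond, and C1 and C7 each keep their hydrogen and their bond to oxygen.

Both barriers count from the reactant at its lowest located minimum, at B3LYP-D3(BJ)/def2-SVP, with geometries and harmonic frequencies of that level, as an ideal gas at 298.15 K and 1 atm; in this class one molecule passes through the saddle point. From electronic to Gibbs free energy a barrier adds three changes: zero-point energy, thermal enthalpy, and entropy times minus the temperature. A correction of -3.2 kcal/mol leads from 33.0 kcal/mol in electronic energy to 29.8 kcal/mol in free energy. One molecule keeps its translation and nearly all its rotation: the entropy term alone comes to -1.5 kcal/mol. In the 196 reactions counted for this class the median correction is -3.8 kcal/mol, four in five from -4.4 kcal/mol to -3.0 kcal/mol; here it lies inside that range. Taking 3.8 kcal/mol off the electronic barrier of each of these reactions gave the one in free energy to within 0.8 kcal/mol in at least four cases in five: the margin to keep. Here: 29.2 kcal/mol with the median correction, 29.8 kcal/mol by the calculation: 0.6 kcal/mol apart, inside the margin. On the same geometries the more reliable ωB97M-V/def2-TZVP gives this step an electronic barrier of 40.2 kcal/mol.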